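`FC(F)(F)[C:8]([C@@H:6](c1ccccc1)[CH2:3][CH:2]=[CH2:7])=[CH2:9]`

Start with what the drawing itself can vouch for: a phenyl group on C6, a trifluoromethyl group on C8, and only hydrogens on the other carbons of the reacting chain. The step as drawn is `FC(F)(F)[C:8]([C@@H:6](c1ccccc1)[CH2:3][CH:2]=[CH2:7])=[CH2:9]>>FC(F)(F)/[C:8](=[CH:6]\c1ccccc1)[CH2:9][CH2:7][CH:2]=[CH2:3]`. Read the left side atom by atom. C6 bears one hydrogen and is bonded to C3, to C8 and to the phenyl ring. C3 is a methylene group joined to C2, and C2 is doubly bonded to the methylene end C7. C8 is doubly bonded to the other methylene end, C9. The six carbons thus line up as a chain running C7, C2, C3, C6, C8, C9.

Which bonds have to change? On the right side C7-C9 is a new bond and C3-C6 is lost. C2-C3 rises to a double bond, C6-C8 rises to a double bond, C7-C2 drops to a single bond and C8-C9 drops to a single bond. The reacting atoms form a ring of six atoms at the transition state, and its shape is a boat. As drawn, from left to right, this step is a Cope rearrangement.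

What could be claimed from the structures alone? The forecaster reasoned that a boat-shaped ring would make the climb costly, and it guessed a figure for a substituted but unactivated diene. The forecaster thought that the phenyl group on C6 would stabilise radical character there and weaken C3-C6. It expected C3-C6 to stretch ahead of C7-C9 since C7-C9 would only join two unsubstituted terminal carbons. The forecaster expected conjugation of the phenyl group with the new double bond to make the reaction strongly downhill, and it concluded that the transition state should sit early. The forecaster assumed that a step of this kind would run in one stage through one saddle point.

Each of these claims needs testing, and two definitions have to be fixed before any test can be trusted. Barriers are counted from the minimum at the reactant end of the path; unless something else is named they are given in electronic energy, in the gas phase, at B3LYP-D3(BJ)/def2-SVP. Likewise, bond orders are Wiberg bond orders in the IAO basis and charges are IAO charges.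

What is there to look at along the path? Two bonds need watching: C7-C9, which forms, and C3-C6, which breaks. Where do those atoms stand near the start of the stretch? At 4% of the stretch of the path in which the bonds change the electronic energy at B3LYP-D3(BJ)/def2-SVP in the gas phase is 15.8 kcal/mol above the minimum at the reactant end of the path, with C7-C9 at 2.71 Å (bond order 0.03), C3-C6 at 1.66 Å (0.90).

What do the same two bonds show at the midpoint of that stretch? At 50% of that stretch the energy is 34.7 kcal/mol, with C7-C9 at 2.27 Å (bond order 0.34), C3-C6 at 2.20 Å (0.42). At 50% of that stretch the path is not yet at its end: the energy there lies 38.1 kcal/mol above the minimum at the product end of the path. The step has a reaction energy of -3.4 kcal/mol in electronic energy between the minima at the two ends of the path at B3LYP-D3(BJ)/def2-SVP in the gas phase.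

How high is the barrier itself? The calculation finds a 34.8 kcal/mol barrier in electronic energy above the minimum at the reactant end of the path at B3LYP-D3(BJ)/def2-SVP in the gas phase. Beside it stands a 43.3 kcal/mol barrier in electronic energy above the minimum at the reactant end of the path at ωB97M-V/def2-TZVP//B3LYP-D3(BJ)/def2-SVP in the gas phase. The blind forecast of 37.0 kcal/mol for the barrier in electronic energy above the minimum at the reactant end of the path at B3LYP-D3(BJ)/def2-SVP in the gas phase lies 2.2 kcal/mol over the calculated value.

Where on the path does the saddle point stand? The transition state lies at 52% of the stretch of the path in which the bonds change. As for its position, the blind forecast that the transition state would be early does not hold: judged by how far the bond changes have come, the transition state is central.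

Do the bonds change together or one after the other? A sceptic asks for each bond's own midpoint. C3-C6 is half changed at 45% of the stretch of the path in which the bonds change. C7-C9 is half changed at 60% of that stretch. The blind forecast that C3-C6 would change before C7-C9 along the path has the numbers leaning in its favour: they put C3-C6 ahead, though not by enough on every measure for a firm call.

One question remains, the form of the path as a whole. On that form, the forecast that the path would run in one stage holds: along the path the bonds change in one stage.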